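`CN(C)C(=O)[C:9]1=[CH:11][C@H:3]2[CH:10]=[CH:5][C@@H:4]1[CH2:2][CH2:1]2`

The dimethylamide group is the only substituent on the carbon skeleton: its carbonyl carbon is attached to C9, and C9 is bonded directly to the bridgehead carbon C4. The step as drawn is `CN(C)C(=O)[C:9]1=[CH:11][C@H:3]2[CH:10]=[CH:5][C@@H:4]1[CH2:2][CH2:1]2>>CN(C)C(=O)[c:9]1[cH:11][cH:3][cH:10][cH:5][cH:4]1.[CH2:2]=[CH2:1]`.

The step drawn here, read from left to right, is a retro-Diels-Alder loss of an alkene from a bicyclooctadiene to an arene.

In the reactant, two bridgehead carbons, C3 and C4, each with one hydrogen, are joined by three bridges of two carbons each. One bridge is the drawn double bond C9-C11, with the amide on C9 and one hydrogen on C11; C11 is attached to C3. A second drawn double bond, C10-C5, forms another bridge, with one hydrogen on each carbon; C10 is attached to C3 and C5 to C4. The remaining bridge is saturated: two methylene carbons, C1 on C3 and C2 on C4. Any two bridges and the two bridgeheads make a ring of six carbons.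

Two bonds break: C3-C1 and C4-C2, the links between the bridgeheads and the saturated bridge. C1-C2 rises to a double bond, and this pair of carbons becomes a separate molecule, ethene, `C=C`. C3-C11, C3-C10, C9-C4 and C4-C5 gain double-bond character, while the drawn double bonds C11-C9 and C5-C10 become ordinary bonds of the new ring. The other six carbons now make a benzene ring, `CN(C)C(=O)[c:9]1[cH:11][cH:3][cH:10][cH:5][cH:4]1`, with the dimethylamide group on C9 and one hydrogen on each of the other five. The stereocentres drawn at C3 and C4 are gone.

B3LYP-D3(BJ)/def2-SVP, gas phase, for energies, geometries and harmonic frequencies alike; in this class one molecule passes through the saddle point, and both barriers count from the reactant at its lowest located minimum. The energy that vibrations keep at absolute zero, the zero-point energy, differs between starting point and saddle point: that difference is added. A correction of -2.7 kcal/mol leads from 28.1 kcal/mol in electronic energy to 25.4 kcal/mol with zero-point energy. 113 reactions of the class are counted: their median correction is -2.7 kcal/mol, and four of five run from -3.0 kcal/mol to -2.5 kcal/mol. What to try on a further reaction of the class: take off 2.7 kcal/mol, allow a margin of 0.3 kcal/mol; at least four cases in five stayed inside that. 28.1 kcal/mol less 2.7 kcal/mol leaves 25.4 kcal/mol; computed: 25.4 kcal/mol; the gap, 0.0 kcal/mol, lies inside the margin.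

How often such an estimate holds was counted on some computed cases of the class; for further cases it may hold less often.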